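Two new bonds have to be made in `c1cncc([C:2]([CH:1]=[C:10]=[O:8])=[O:4])c1.C1C[C:9](=[O:5])C1>>c1cncc([C:2]2=[CH:1][C:10](=[O:8])[O:5][C:9]3(CCC3)[O:4]2)c1`: O4-C9 and C10-O5. Nothing on the drawing breaks outright, and the rest of the work is a reshuffling of bond orders along the chain.

Start with the ketene. C2 carries the pyridine ring and a carbonyl oxygen, O4. C2 is joined through C1, which bears one hydrogen, to C10, the central carbon of the ketene unit, and C10 holds O8. So the chain O4, C2, C1, C10 has an oxygen at one end and a ketene carbon at the other.

The second molecule is cyclobutanone, and its carbonyl supplies two neighbouring atoms, C9 and O5. Link those two atoms to the ends of the chain: O4 bonds to C9 and O5 bonds to C10. Walking round the new ring gives C2, C1, C10, O5, C9, O4, so a ring of six atoms closes, four from the ketene molecule and two from the ketone.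

Now the bookkeeping. In the product O4 has two single bonds, one to C2 and one to C9. O4-C2 drops to a single bond. C9-O5 drops to a single bond as well, and C9 ends up carrying two ring oxygens. C1-C10 drops to a single bond, and C2-C1 rises to a double bond. The carbon-carbon double bond of the product therefore stands next to the pyridine ring. C10 keeps O8 as drawn and now also holds O5, which gives a ring ester. C9 is shared between the new ring and the four-membered ring, a spiro centre. The three methylene carbons of that four-membered ring keep their bonds as drawn, and so does the pyridine ring.

All of this is one step, with one saddle point between the complex of the two molecules and the product. What does that saddle point cost?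

Each number in a solvent rests on single points at the gas-phase geometries, in electronic energy at B3LYP-D3(BJ)/def2-SVP, and is set against the gas phase; the barrier is counted from the complex of the two partners; up to 0.5 kcal/mol counts as about the same. The calculation gives a barrier of 6.3 kcal/mol in the gas phase for this step. In the conductor-like model acetonitrile raises the barrier by 1.0 kcal/mol and toluene raises it by 0.5 kcal/mol: the second counts as about the same as in the gas phase. In SMD acetonitrile raises the barrier by 0.4 kcal/mol and toluene raises it by 0.1 kcal/mol: both count as about the same as in the gas phase. The two continuum models part most for acetonitrile: SMD gives a barrier 0.6 kcal/mol lower than the conductor-like model. By charge is meant the IAO charge. The labelled atoms are, as drawn, C1, C2 and C10 of the ketene chain with O4 on C2 and O8 on C10, and C9 and O5 of the cyclobutanone carbonyl; at them O4-C9 and C10-O5 form, C2-C1 rises to a double bond, and O4-C2, C1-C10 and C9-O5 each drop to a single bond. At the transition state the labelled atoms bear about as much charge, signs aside, as at the reactant end of the path. In every 100 steps computed alike whose labelled atoms bear about as much charge, signs aside, at the transition state, acetonitrile in the conductor-like model lowers the barrier in 46, raises it in 18 and leaves it about the same in 36: this step belongs to the 18 with the higher barrier; in SMD acetonitrile leaves this step's barrier about the same.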